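`CS[C:8](=[S:1])[O:7][CH2:2][CH2:3]CC#N>>CS[C:8]([SH:1])=[O:7].N#CC[CH:3]=[CH2:2]`

`COc1ccccc1[CH2:3][CH2:2][O:7][C:8](SC)=[S:1]>>COc1ccccc1[CH:3]=[CH2:2].CS[C:8](=[O:7])[SH:1]`

As drawn, from left to right, either reaction is a Chugaev elimination.

The single change sits on C3: the cyanomethyl member carries a cyanomethyl group there, a methylene joined to a cyano group, and the 2-methoxyphenyl member carries a benzene ring with a methoxy group on the ring carbon next to the point of attachment. Everything else in the two drawings is the same. Each molecule is a methyl xanthate of a primary alcohol: C8 bears a methylthio group, a double bond to S1 and a single bond to O7, and O7 leads to the methylene carbon C2, which is joined to C3. C3 also holds H3. In both members one bond forms, H3-S1, and two break, H3-C3 and C2-O7. H3 passes from C3 to S1, and the reacting atoms form a ring of six atoms: S1, C8, O7, C2, C3 and H3. C3-C2 rises to a double bond, O7-C8 rises to a double bond, and C8-S1 drops to a single bond. The changed group stands directly on C3, an atom that loses its bond to H3, and next to C2, which loses its bond to O7. The cyanomethyl member gives allyl cyanide and the 2-methoxyphenyl member gives a styrene with the methoxy group still on its ring. Both also give one small molecule in which C8 keeps its methylthio group, O7 is the carbonyl oxygen and S1 carries the former H3.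

Both members' barriers are counted from the reactant at its lowest located minimum; each structure is the one optimised in the gas phase, with the solvent model added by a single-point calculation; a gap is called only where it is larger than 1.0 kcal/mol; the numbers compared are electronic energies at B3LYP-D3(BJ)/def2-SVP. For the cyanomethyl member the barrier in the gas phase is 41.0 kcal/mol, for the 2-methoxyphenyl member it is 40.2 kcal/mol; at 0.8 kcal/mol apart the two are too close to call. The cyanomethyl member comes to a barrier of 40.0 kcal/mol in a conductor-like polarizable continuum model of acetonitrile, the 2-methoxyphenyl member to one of 38.9 kcal/mol: the two lie 1.1 kcal/mol apart, and the 2-methoxyphenyl member has the lower barrier. The barriers move by -1.0 kcal/mol for the cyanomethyl member and by -1.3 kcal/mol for the 2-methoxyphenyl member between the gas phase and the conductor-like model of acetonitrile; with its sign, as the 2-methoxyphenyl member's barrier less the cyanomethyl member's, the gap reads -0.8 kcal/mol and then -1.1 kcal/mol: a move of 0.3 kcal/mol. Across 119 counted pairs of 134 reactions in this class, a single barrier moves by a median of 1.5 kcal/mol, the gap of a pair by a median of 0.6 kcal/mol, signs left aside; eight of ten gaps stay within 1.4 kcal/mol; of the 86 pairs with a called gap in the gas phase the order is the same in the conductor-like model of acetonitrile for 74, the other way round for none and too close to call for 12; the class's count takes in this pair too. Should a further pair of this class come up, carry the gap over from the gas phase to the conductor-like model of acetonitrile unchanged and allow 1.4 kcal/mol, which covers eight cases of ten; against a gap's 0.6 kcal/mol, a barrier's own median move is 1.5 kcal/mol: twice as much or more; what is counted is what the change of medium does to a pair's gap, not the error of the continuum model. With 0.3 kcal/mol, the move of this pair's gap lies within the allowance of 1.4 kcal/mol; and an order that cannot be called in the gas phase is called in the conductor-like model of acetonitrile: the lower barrier is the 2-methoxyphenyl member's.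

How often such an estimate holds was counted on some computed cases of the class; for further cases it may hold less often.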